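On seeing `OC(O)[C:4](O)([OH:9])[CH3:2]>>OC(O)[C:4](O)=[O:9].[CH4:2]`, the forecaster thought of methane leaving a carbon that bears two hydroxyl groups. What can be read from the drawing alone? H9 leaves O9 for the methyl carbon C2: C2-H9 forms, O9-H9 breaks, C4-C2 breaks, and C4-O9 rises to a double bond. The reacting atoms C4, C2, H9 and O9 form a ring of four atoms at the transition state.

What would such a step cost? The forecaster reasoned that the hydrogen would have to pass between oxygen and carbon at a sharp angle with poor overlap, and that a strong carbon-carbon single bond would be cleaved. It reasoned that the developing double bond would gain from lone-pair donation by the neighbouring oxygen. The forecaster expected the second hydroxyl on C4 to support positive character at that carbon during the cleavage. A barrier was expected above those of typical polar rearrangements and below that of the unassisted elimination from a simple alcohol.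

What would the transition state look like? The forecaster judged carbon-carbon cleavage to be the hard part, so that C4-C2 should be stretched well beyond a single bond. O9-H9 should lengthen moderately, with H9 about midway to C2. With the breaking bond well underway and the hydrogen still unsettled, the transition state should be central.

Each of these claims needs its own test, and the energy comes first. Before any height can be named, a convention: the level is ωB97M-V/def2-TZVP//B3LYP-D3(BJ)/def2-SVP in the gas phase and the energies are given in electronic energy, unless something else is named; a barrier is counted from the minimum at the reactant end of the path. How high is the climb? The calculation gives a barrier of 79.4 kcal/mol in electronic energy above the minimum at the reactant end of the path at ωB97M-V/def2-TZVP//B3LYP-D3(BJ)/def2-SVP in the gas phase. The blind forecast of 72.0 kcal/mol for the barrier in electronic energy above the minimum at the reactant end of the path at ωB97M-V/def2-TZVP//B3LYP-D3(BJ)/def2-SVP in the gas phase lies 7.4 kcal/mol under the calculated value. And what separates the two ends of the path? Next comes a reaction energy of -1.9 kcal/mol in electronic energy between the minima at the two ends of the path at ωB97M-V/def2-TZVP//B3LYP-D3(BJ)/def2-SVP in the gas phase.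

How far has the departing hydrogen moved from its oxygen? The path runs through O9-H9 at 0.97 Å at the reactant end of the path and O9-H9 at 1.29 Å at the transition state. The forecast of 1.30 Å for O9-H9 is 0.01 Å longer than the calculated value and counts as a hit. What happens to the carbon-carbon bond over the same stretch? The optimised structures have C4-C2 at 1.52 Å at the reactant end of the path and C4-C2 at 1.99 Å at the transition state. The forecast of 2.15 Å for C4-C2 is 0.16 Å longer than the calculated value. The bond that receives the hydrogen remains to be measured, and the computed path has C2-H9 at 1.39 Å and C2-H9 at 1.10 Å at the product end of the path.

Is this saddle point a genuine one, and what moves in it? The structure has a single imaginary frequency of 2112i cm-1. C2-H9 makes up 56% of the stretching of the three forming and breaking bonds in the imaginary mode. O9-H9 makes up 43% of the stretching of the three forming and breaking bonds in the imaginary mode. C4-C2 makes up 1% of the stretching of the three forming and breaking bonds in the imaginary mode.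

Lengths leave open how far each bond has come, and that needs a further convention. Bond orders are Wiberg bond orders in the IAO basis and charges are IAO charges, at B3LYP-D3(BJ)/def2-SVP. At the saddle point the four changing bonds stand with a bond order of 0.31 for C2-H9 at the transition state and a bond order of 0.29 for O9-H9, then a bond order of 0.43 for C4-C2 and a bond order of 1.18 for C4-O9. The bond order of C4-C2 at the transition state, 0.43, is larger than that of O9-H9, 0.29. Where does charge collect? The methyl carbon has C2 with a charge of -0.42 e at the reactant end of the path and C2 with a charge of -0.61 e at the transition state. The oxygen has O9 with a charge of -0.54 e at the reactant end of the path and O9 with a charge of -0.63 e at the transition state.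

How far along is each bond in its own change? O9-H9 has covered 66% of the way to its product bond order. C4-C2 has covered 56% of the way to its product bond order. C2-H9 has covered 32% of the way to its product bond order. The three forming and breaking bonds have made 51% of their change in bond order on average. The computed path has a synchronicity of 0.81 at the transition state, and along the path the bonds change in one stage. The blind forecast that the transition state would be central holds: the transition state is central.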